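Notes on a pair: the hydrogen member `[CH:8]#[N+:1][CH2-:6].NC(=O)[CH:3]=[CH2:4]>>NC(=O)[C@H:3]1[CH2:6][N:1]=[CH:8][CH2:4]1` and the ethyl member `CC[C:8]#[N+:1][CH2-:6].NC(=O)[CH:3]=[CH2:4]>>CC[C:8]1=[N:1][CH2:6][C@H:3](C(N)=O)[CH2:4]1`. Taken from left to right as drawn, the one reaction is a 1,3-dipolar cycloaddition of a nitrile ylide to an alkene and so is the other.

Same in both: the left-hand side holds two molecules. One is a three-atom chain of C8, N1 and C6, with C8 triple-bonded to N1, a positive formal charge on N1 and a negative one on the methylene end C6. The other is an alkene with its double bond between C3 and C4 and a primary amide group on C3. The right-hand side is one neutral molecule with a five-membered ring. Its ring atoms in order are C3, C6, N1, C8, C4. Two bonds form, absent on the left-hand side: C8-C4 is a new bond and C6-C3 is a new bond. C4-C3 drops to a single bond. The carbon-nitrogen triple bond appears as a double bond in the ring, and the formal charges are gone. The one group changed is the group on C8: a hydrogen atom in the hydrogen member, an ethyl group in the ethyl member. On both sides it sits directly on an atom whose bonds change: on the left at the end of the triple bond, on the right on the ring carbon with the double bond to N1 and the new bond to C4. The ethyl group is joined to C8 through its methylene carbon.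

The level B3LYP-D3(BJ)/def2-SVP and electronic energy are common to the four reaction energies; lower means more negative or less positive, and a lower member is named only where the two differ by more than 1.0 kcal/mol; a reaction energy is, for both members, the difference between the separate, relaxed molecules of the two sides, left-hand side subtracted from right-hand side; the four numbers rest on the structures optimised in the gas phase. For the reaction energy in the gas phase the calculation returns -70.6 kcal/mol for the hydrogen member and -72.5 kcal/mol for the ethyl member; the ethyl member's reaction energy is the lower of the two, by 1.9 kcal/mol. In a conductor-like polarizable continuum model of toluene the hydrogen member shows a reaction energy of -70.1 kcal/mol, the ethyl member one of -72.0 kcal/mol: the ethyl member is lower in reaction energy by 1.9 kcal/mol. Subtracting the hydrogen member's reaction energy from the ethyl member's gives the energy of a formal exchange: the ethyl member's reaction forwards, the hydrogen member's backwards. The hydrogen member's reaction energy shifts by +0.5 kcal/mol between the gas phase and the conductor-like model of toluene; the ethyl member's shifts by +0.5 kcal/mol; the difference is -1.9 kcal/mol both times: unchanged to the tenth. The count for this class covers 149 pairs built from 176 reactions: by size, reaction energies shift by 0.3 kcal/mol in the median and differences change by 0.2 kcal/mol; eight in ten differences change by no more than 0.3 kcal/mol; a lower member can be named in the gas phase in 115 pairs: in the conductor-like model of toluene the same member is lower in 113, the other in none, and the call is too close in 2; this pair is part of that count. For a pair of the class that was not counted, the difference in the gas phase is kept as the estimate in the conductor-like model of toluene, with 0.3 kcal/mol either way covering eight cases out of ten; the lower member stays the lower in 113 of 115 pairs that can be ranked; one reaction energy alone shifts by 0.3 kcal/mol in the median, more than the 0.2 kcal/mol of a difference but short of double; the accuracy of the continuum model is not what these counts test. In this pair the difference is the same to the tenth at both settings, within the rule's 0.3 kcal/mol; the ethyl member stays the lower member, in the gas phase and in the conductor-like model of toluene.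

How often such an estimate holds was counted on some computed cases of the class; for further cases it may hold less often.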